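Study notes on one step, so I can retrace it later. The forecaster had the structures, the bonds that change, the level, the medium and the question; it had no number from the calculation, neither an energy nor a length. The reaction as drawn is `[H]/[N:8]=[CH:7]\C.[H]/N=[C:5](/C)[N:1](N)[NH2:6]>>[H]/N=[C:5](/C)[CH:7](C)[NH2:8].[H]/[N:6]=[N:1]\N`. Partner A is `[H]/N=[C:5](/C)[N:1](N)[NH2:6]`, which bears N1, C5, N6 and H6, and partner B is `[H]/[N:8]=[CH:7]\C`, which bears C7 and N8.

Reading the drawing: C5 carries a methyl group and an imino nitrogen, and it is joined to N1. N1 bears an amino group and N6, so partner A holds a chain of three nitrogens with N1 in the middle. N6 bears H6 and one more hydrogen. In partner B, C7 carries a methyl group and is doubly bonded to N8. Two bonds form, C5-C7 and H6-N8. Two break, N1-C5 and N6-H6. N1-N6 rises to a double bond and C7-N8 drops to a single bond. The reacting atoms C5, C7, N8, H6, N6 and N1 make a ring of six atoms at the transition state. The products are `[H]/N=C(/C)C(C)N` and `[H]/N=N\N`.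

From these structures the forecaster pictured one concerted shift around that ring. It reasoned that C5 would attack C7 while H6 passed to N8 and N1-C5 gave way. The forecaster reasoned that breaking a nitrogen-carbon bond and a nitrogen-hydrogen bond in one cyclic array would be costly. It inferred one figure for the barrier from transfers of this sort in neutral uncatalysed systems. The hydrogen should stand roughly midway between the two nitrogens at the saddle point. N1-C5 should be well stretched there but should not be gone. The forecaster assumed that C5-C7 would form concurrently with that stretching. The forecaster thought that the new nitrogen-nitrogen double bond would drive the process. The forecaster concluded that the transition state would stand at the centre of the path.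

Now the calculation, bond by bond. Begin with the carbon-nitrogen bond on its way out: the path has an N1-C5 distance of 1.39 Å at the reactant end of the path and then an N1-C5 distance of 2.27 Å at the transition state. The forecast of 1.90 Å for N1-C5 came out 0.37 Å too short.

The hydrogen comes next. Its old bond shows an N6-H6 distance of 1.03 Å at the reactant end of the path and an N6-H6 distance of 1.11 Å at the transition state. For its new bond, an H6-N8 distance of 1.02 Å at the product end of the path stands beside an H6-N8 distance of 1.52 Å at the transition state. The forecast of 1.30 Å for H6-N8 came out 0.22 Å too short. The carbon-carbon bond still to close shows a C5-C7 distance of 1.54 Å at the product end of the path and a C5-C7 distance of 2.25 Å at the transition state.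

A note on terms: by bond order is meant the Wiberg bond order in the IAO basis, by charge the IAO charge, at B3LYP-D3(BJ)/def2-SVP. Among the forming bonds, the bond order of C5-C7 at the transition state, 0.31, and that of H6-N8, 0.26, are about the same. The two remaining bonds appear as N1-N6 with a bond order of 1.36 at the transition state and C7-N8 with a bond order of 1.58.

Now the bonds that form and break, each against its own end point. N1-C5 has covered 73% of the way to its product bond order, and C5-C7 has covered 32% of the way to its product bond order. H6-N8 has covered 24% of the way to its product bond order, and N6-H6 has covered 26% of the way to its product bond order. On average the four forming and breaking bonds stand at 39% of their change in bond order. The blind forecast that the transition state would be central does not hold: the saddle point is early.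

As for the sequence, along the path H6-N8 lags behind N1-C5, and along the path N6-H6 and H6-N8 change together. Along the path the bonds change in one stage, with a synchronicity of 0.71 at the transition state. Between the partners, partner A has given up 0.09 e of charge at the transition state, and partner B has taken up 0.09 e of charge at the transition state. On the orbital side, the gap from the HOMO of partner B to the LUMO of partner A at B3LYP-D3(BJ)/def2-SVP, 7.8 eV, is larger than the gap from the HOMO of partner A to the LUMO of partner B at B3LYP-D3(BJ)/def2-SVP, 6.3 eV.

That leaves the energies. Unless something else is named, an energy here is an electronic energy at M06-2X/def2-TZVP on geometries from B3LYP-D3(BJ)/def2-SVP in the gas phase, and a barrier is counted from the complex of the two partners. For the cost of reshaping the partners, the electronic distortion energy of partner A at B3LYP-D3(BJ)/def2-SVP in the gas phase, 72.9 kcal/mol, is larger than that of partner B, 7.0 kcal/mol. Opposite that cost stands an electronic interaction energy of -25.7 kcal/mol between the two distorted partners at the transition state at B3LYP-D3(BJ)/def2-SVP in the gas phase. Across the step as a whole, the calculation has a reaction energy of -9.0 kcal/mol in electronic energy between the minima at the two ends of the path at M06-2X/def2-TZVP//B3LYP-D3(BJ)/def2-SVP in the gas phase. Counted from the separated molecules, the climb comes out as a barrier of 54.1 kcal/mol in electronic energy above the separated molecules at B3LYP-D3(BJ)/def2-SVP in the gas phase. From the complex, the calculation gives a barrier of 69.9 kcal/mol in electronic energy above the complex of the two partners at M06-2X/def2-TZVP//B3LYP-D3(BJ)/def2-SVP in the gas phase. The blind forecast of 36.0 kcal/mol for the barrier in electronic energy above the complex of the two partners at M06-2X/def2-TZVP//B3LYP-D3(BJ)/def2-SVP in the gas phase came out 33.9 kcal/mol too low.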